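Begin with what the drawing settles, and with nothing beyond it. In `COC(OC)c1cc[c:4](-[c:5]2[n:7][o:1][c:3](=O)[o:8]2)o1` the furan carbon C4 carries a five-membered ring built from C5, N7, O1, C3 and O8, attached through C5, with a carbonyl oxygen on C3. The dimethoxymethyl group stands on the other furan carbon bonded to the ring oxygen, and that oxygen lies between this carbon and C4. In `CN(C)C(=O)c1cc[c:4](-[c:5]2[n:7][o:1][c:3](=O)[o:8]2)o1` the same carbon bears the dimethylcarbamoyl group. Neither group stands on a reacting atom or on a neighbour of one.

What has to happen to the labelled atoms? The reaction as drawn is `COC(OC)c1cc[c:4](-[c:5]2[n:7][o:1][c:3](=O)[o:8]2)o1>>COC(OC)c1cc[c:4]([N:7]=[C:5]=[O:8])o1.O=[C:3]=[O:1]`. C4-N7 forms, while C4-C5, N7-O1 and C3-O8 break. C5-O8 and O1-C3 gain double-bond character, and carbon dioxide leaves.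

What could a group at that distance do to any of this? The forecaster pictured C4 shifting from C5 onto N7. The forecaster reasoned that an electron-rich migrating carbon should ease such a shift. The dimethoxymethyl group should leave the furan about as electron-rich as an alkyl group would. The forecaster thought the amide carbonyl would draw electron density out of the ring and that this pull would reach C4. The forecaster expected the dimethoxymethyl member to have the lower barrier, and it guessed a size for the gap.

The setting, unless another is named: electronic energy, ωB97M-V/def2-TZVP//B3LYP-D3(BJ)/def2-SVP, the gas phase, with a barrier measured from the reactant at its lowest located minimum. As to the direction, the blind forecast that the dimethoxymethyl member would have the lower barrier holds: the barrier in electronic energy above the reactant at its lowest located minimum at ωB97M-V/def2-TZVP//B3LYP-D3(BJ)/def2-SVP in the gas phase for the dimethoxymethyl member, 42.8 kcal/mol, is lower than that for the dimethylcarbamoyl member, 43.9 kcal/mol. The blind forecast of 1.5 kcal/mol for the gap by which the dimethoxymethyl member would lie below the other, both barriers taken in electronic energy above the reactant at its lowest located minimum at ωB97M-V/def2-TZVP//B3LYP-D3(BJ)/def2-SVP in the gas phase, came out 0.4 kcal/mol too large, which counts as a hit.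

How far apart do the two barriers stand? The barrier in electronic energy above the reactant at its lowest located minimum at ωB97M-V/def2-TZVP//B3LYP-D3(BJ)/def2-SVP in the gas phase of the dimethoxymethyl member lies 1.1 kcal/mol below that of the dimethylcarbamoyl member.

A gap between barriers says nothing yet about the saddle points themselves, and those have to be inspected bond by bond. The bond orders are of Wiberg's kind, in the IAO basis and the charges are IAO charges, at B3LYP-D3(BJ)/def2-SVP. Where does each saddle point stand on its path? The transition state is central in both members.

The changed group is attached to the furan, and C4 is the furan atom that reacts. How do its two bonds, C4-N7 and C4-C5, compare? C4-N7 and C4-C5 are about equally far along at the transition state of the dimethoxymethyl member, and at the transition state of the dimethylcarbamoyl member, C4-C5 and C4-N7 are about equally far along.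

Next comes N7-O1, the bond that opens the ring at nitrogen. At the transition state of the dimethoxymethyl member, N7-O1 is further along than C4-N7, and at the transition state of the dimethoxymethyl member, C4-C5 is less advanced than N7-O1. For the other member, N7-O1 is further along than C4-N7 at the transition state of the dimethylcarbamoyl member, and at the transition state of the dimethylcarbamoyl member, C4-C5 is less advanced than N7-O1.

What of C3-O8, the remaining ring bond to break? At the transition state of the dimethoxymethyl member, C3-O8 is further along than C4-N7, and C3-O8 is further along than C4-C5 at the transition state of the dimethoxymethyl member. The dimethylcarbamoyl member gives its own answer: at the transition state of the dimethylcarbamoyl member, C3-O8 is further along than C4-N7, and at the transition state of the dimethylcarbamoyl member, C3-O8 is further along than C4-C5.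

Those statements rank bonds inside each member, and a sceptic still wants distances and charges set side by side. The two members are about the same in the C4-N7 distance, the C4-C5 distance, the N7-O1 distance, the C3-O8 distance, the charge on C4, the charge on C5, the charge on N7, the charge on O1, the charge on C3 and the charge on O8, all at the transition state.

Where does the step end? The reaction energy in electronic energy between the separate, relaxed molecules of the two sides at ωB97M-V/def2-TZVP//B3LYP-D3(BJ)/def2-SVP in the gas phase for the dimethylcarbamoyl member, -40.6 kcal/mol, and that for the dimethoxymethyl member, -40.7 kcal/mol, are about the same.

One check remains: what do the two members show at the level that supplied the geometries? The barrier in electronic energy above the reactant at its lowest located minimum at B3LYP-D3(BJ)/def2-SVP in the gas phase for the dimethylcarbamoyl member, 40.7 kcal/mol, is higher than that for the dimethoxymethyl member, 39.3 kcal/mol.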